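The forecaster thought at once of an alkyl shift, with a saturated carbon changing partners and no reagent to help. Worth keeping the structures next to that thought. The reactant is `[H]/[N:6]=[C:8](/C)[C:3](=C)[CH2:7]C` and the product is `C=[C:3]=[C:8](C)[NH:6][CH2:7]C`. Read off the drawings: C7 is the methylene carbon of the ethyl group, bonded to C3 in the reactant and to N6 in the product. So C7-C3 breaks and C7-N6 forms. C8 is bonded to both C3 and N6 on either side of the arrow. Between the two drawings C8-C3 rises to a double bond and C8-N6 drops to a single bond. The reacting atoms C7, C3, C8 and N6 make a ring of four atoms at the saddle point.

Now the forecast itself. The forecaster reasoned that no ionic or radical shortcut was open, so C7 would have to be partly bonded to both C3 and N6 at once. It reasoned that a shift of this kind should be awkward in geometry and disfavoured in orbital terms. It also thought that C7 would have to give up its old single bond before the new one was well developed, so a very high barrier was expected. On the bond lengths, the forecaster argued that the bridging arrangement should force both partial bonds to be long and close to each other in length. On that reasoning the transition state was expected to be central.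

Then the calculation, geometry before energy. The saddle point shows 2.14 Å for C7-N6 and 2.41 Å for C7-C3 at the transition state. A note on definitions for the next numbers: the bond orders are of Wiberg's kind, in the IAO basis and the charges are IAO charges, at B3LYP-D3(BJ)/def2-SVP on the data set's geometries. For the two bonds at C7 the calculation gives a C7-N6 bond order of 0.41 at the transition state and a C7-C3 bond order of 0.40. The other two sides of the ring show a C8-C3 bond order of 1.27 and a C8-N6 bond order of 1.62. On how far each bond at C7 has changed: C7-N6 stands at 41% of its change in bond order, and C7-C3 stands at 60% of its change in bond order. For both of them: on average the two forming and breaking bonds stand at 51% of their change in bond order.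

Convention for the energies: barriers are counted from the reactant as the data set optimised it on its own; unless something else is named they are given in electronic energy, in the gas phase, at B3LYP-D3/TZVP. The RGD1 data set reports no path followed from this saddle point at a DFT level; it assigned the saddle point to this reaction with a trained classifier; the energies, at B3LYP-D3/TZVP, are the set's own, and the bond orders and charges are ours, at B3LYP-D3(BJ)/def2-SVP on the set's geometries. The calculation gives a 95.5 kcal/mol barrier in electronic energy at B3LYP-D3/TZVP in the gas phase (above the reactant as the data set optimised it on its own). For the two sides of the arrow it gives a reaction energy of 21.5 kcal/mol in electronic energy at B3LYP-D3/TZVP in the gas phase (between the molecules of the two sides, each as the data set optimised it on its own). For the back reaction it gives a reverse barrier of 74.0 kcal/mol in electronic energy at B3LYP-D3/TZVP in the gas phase (above the product as the data set optimised it on its own).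

Verdicts, item by item, for my own calibration. On the barrier: the blind forecast of 65.0 kcal/mol for the barrier in electronic energy at B3LYP-D3/TZVP in the gas phase (above the reactant as the data set optimised it on its own) was 30.5 kcal/mol too low. On the forming bond: the blind forecast of 2.00 Å for C7-N6 at the transition state was 0.14 Å too short, which counts as a hit. On the breaking bond: the forecast of 2.10 Å for C7-C3 was 0.31 Å too short. On the position of the saddle point: the blind forecast that the transition state would be central holds: the transition state is central.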